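`[CH2:6]=[NH+:8][CH2-:9].Brc1ccc([C:1]#[CH:2])cc1`

C1 of the alkyne bears a para-bromophenyl ring, C2 bears one hydrogen, and C6 and C9 are the two methylene ends on either side of N8, which bears one hydrogen of its own. The whole step as drawn: `[CH2:6]=[NH+:8][CH2-:9].Brc1ccc([C:1]#[CH:2])cc1>>Brc1ccc([C:1]2=[CH:2][CH2:6][NH:8][CH2:9]2)cc1`.

The step drawn here, read from left to right, is a 1,3-dipolar cycloaddition of an azomethine ylide to an alkyne.

The left side holds two separate molecules. The ylide is a chain of three heavy atoms: C6 is double-bonded to N8, N8 has the formal positive charge, and C9 has the formal negative charge. The alkyne is para-bromophenylacetylene. The right side holds one neutral molecule, a five-membered nitrogen ring with the bromophenyl group on one of its carbons. Two bonds form: C6-C2 joins one methylene end to the alkyne carbon that bears hydrogen, and C9-C1 joins the other methylene end to the alkyne carbon that bears the aryl ring. C6-N8 drops to a single bond. C2-C1, triple in the alkyne, is drawn double in the product. N8 and C9 have no formal charge on the product side. No bond breaks in the drawing.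

By reaction energy is meant the difference between the separate, relaxed molecules of the two sides; the two levels differ in how the energy is computed, not in the structures: the geometries are those of B3LYP-D3(BJ)/def2-SVP; all energies are electronic energies in the gas phase. This step's reaction energy reads -83.7 kcal/mol at M06-2X/def2-TZVP and -87.7 kcal/mol at ωB97M-V/def2-TZVP: the reaction energy shifts by -4.0 kcal/mol. For this class (482 counted steps), the same change of level shifts the reaction energy by -5.5 kcal/mol in the median, by -6.7 kcal/mol to -4.3 kcal/mol in eight of ten; among those counted, this step lies over that span. As to a further step of the class, take 5.5 kcal/mol off its reaction energy at M06-2X/def2-TZVP to estimate the one at ωB97M-V/def2-TZVP, usually to within 1.2 kcal/mol, that span's farthest reach from its median; that margin is on the change of level alone. Worked on this step, -83.7 kcal/mol less 5.5 kcal/mol makes -89.2 kcal/mol, where ωB97M-V/def2-TZVP gives -87.7 kcal/mol; the difference, 1.5 kcal/mol, is outside the margin.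

How often such an estimate holds was counted on some computed cases of the class; for further cases it may hold less often.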